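Read as drawn, `C[C@:7]1([CH:2]=O)[CH:9]=[CH:3][CH:8]=[C:6]1c1ccccc1Cl>>C[C:7]1=[C:6](c2ccccc2Cl)[CH:8]=[CH:3][C@@H:9]1[CH:2]=O` has a methyl group and a formyl group on the ring carbon C7, and C2 is the formyl carbon. The ring neighbour C6 carries a phenyl ring with a chlorine ortho to the point of attachment. The other ring neighbour, C9, carries one hydrogen, and so do C3 and C8.

The step drawn here, read from left to right, is a [1,5]-sigmatropic shift of an acyl group around a cyclopentadiene ring.

What does the starting ring look like? The ring in the reactant has five carbons. C7 is its saturated carbon and a stereocentre, bonded to the methyl carbon, C2, C6 and C9. Double bonds join C9 to C3 and C8 to C6, and a single bond joins C3 to C8.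

Which bonds to the formyl carbon change? C2-C7 breaks and C2-C9 forms, in the same step. C2 keeps its oxygen and its hydrogen.

Which ring bonds change their order? C7-C6 rises to a double bond, and C3-C8 rises to a double bond. C9-C3 drops to a single bond, and C8-C6 drops to a single bond.

Which atoms take no part in these changes? The methyl carbon stays on C7, the chlorophenyl ring stays on C6, and the hydrogens on C9, C3 and C8 stay where they are drawn.

What is new in the product, `C[C:7]1=[C:6](c2ccccc2Cl)[CH:8]=[CH:3][C@@H:9]1[CH:2]=O`? C9 is now the saturated ring carbon and a stereocentre, bearing the hydrogen and the formyl group. C7 with its methyl group and C6 with its chlorophenyl ring are the two ends of a new double bond.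

Both barriers count from the reactant at its lowest located minimum, at B3LYP-D3(BJ)/def2-SVP, with geometries and harmonic frequencies of that level, as an ideal gas at 298.15 K and 1 atm; in this class one molecule passes through the saddle point. The Gibbs free energy of activation is the electronic barrier plus the changes in zero-point energy and thermal enthalpy, plus the entropy term, which is minus the temperature times the change in entropy. A correction of -0.6 kcal/mol leads from 13.3 kcal/mol in electronic energy to 12.7 kcal/mol in free energy. In the 145 reactions counted for this class the median correction is -0.6 kcal/mol, four in five from -1.4 kcal/mol to +0.1 kcal/mol; here it lies inside that range. For a further reaction of the class: its electronic barrier less 0.6 kcal/mol, margin 0.8 kcal/mol: enough in at least four of five counted reactions. 13.3 kcal/mol less 0.6 kcal/mol leaves 12.7 kcal/mol; computed: 12.7 kcal/mol; the gap, 0.0 kcal/mol, lies inside the margin.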